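The question is which bonds change in the step below and what barrier each level of theory assigns to it on one set of structures.

The reaction as drawn is `CC[CH2:8][C:7](=[O:6])[N-:1][N+:5](C)(C)C>>CC[CH2:8][N:1]=[C:7]=[O:6].C[N:5](C)C`. On the left, C7 is an acyl carbon: it carries the carbonyl oxygen O6, the propyl chain through its methylene end C8, and N1. N1 bears the formal negative charge and sits next to N5, which bears the formal positive charge and three methyl groups. Comparing the two sides, C8 has moved its attachment from carbon to nitrogen. C8-C7 breaks, N1-N5 breaks and C8-N1 forms. C7-N1 is drawn single on the left and double on the right, where it gains double-bond character. N5 leaves with its three methyl groups as a neutral amine, and both products are drawn free of formal charges.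

The step drawn here, read from left to right, is a Curtius-type rearrangement of an N-acyl aminimide, the carbon group passing from the acyl carbon to nitrogen as the tertiary amine leaves.

The saddle point and the minima on both sides were optimised at B3LYP-D3(BJ)/def2-SVP; each of the other levels is a single point on those structures. Two questions are open. How high is the saddle point above the reactant, and how much does that number differ from one level to the next? Barriers are counted from the reactant at its lowest located minimum; unless something else is named they are given in electronic energy, in the gas phase, at B3LYP-D3(BJ)/def2-SVP.

For the level of the geometry, the calculation arrives at a barrier of 33.2 kcal/mol in electronic energy above the reactant at its lowest located minimum at B3LYP-D3(BJ)/def2-SVP in the gas phase. The first single point, which keeps the name of that functional and changes the basis set, yields a barrier of 30.3 kcal/mol in electronic energy above the reactant at its lowest located minimum at B3LYP-D3(BJ)/def2-TZVP//B3LYP-D3(BJ)/def2-SVP in the gas phase. A second functional enters with the next single point, which brings a barrier of 37.8 kcal/mol in electronic energy above the reactant at its lowest located minimum at M06-2X/6-311+G(d,p)//B3LYP-D3(BJ)/def2-SVP in the gas phase. With another basis set, that functional comes to a barrier of 37.7 kcal/mol in electronic energy above the reactant at its lowest located minimum at M06-2X/def2-TZVP//B3LYP-D3(BJ)/def2-SVP in the gas phase. The remaining single point has a barrier of 37.8 kcal/mol in electronic energy above the reactant at its lowest located minimum at PBE0-D3(BJ)/def2-SVP//B3LYP-D3(BJ)/def2-SVP in the gas phase.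

Now the far end of the path: what separates the two sides of the equation? The level of the geometry assigns the step a -18.3 kcal/mol reaction energy in electronic energy between the separate, relaxed molecules of the two sides at B3LYP-D3(BJ)/def2-SVP in the gas phase. The first single point assigns a -20.0 kcal/mol reaction energy in electronic energy between the separate, relaxed molecules of the two sides at B3LYP-D3(BJ)/def2-TZVP//B3LYP-D3(BJ)/def2-SVP in the gas phase. Next comes a -14.7 kcal/mol reaction energy in electronic energy between the separate, relaxed molecules of the two sides at M06-2X/6-311+G(d,p)//B3LYP-D3(BJ)/def2-SVP in the gas phase. Its companion with the other basis set has a -16.3 kcal/mol reaction energy in electronic energy between the separate, relaxed molecules of the two sides at M06-2X/def2-TZVP//B3LYP-D3(BJ)/def2-SVP in the gas phase. The remaining single point closes the series with a -15.7 kcal/mol reaction energy in electronic energy between the separate, relaxed molecules of the two sides at PBE0-D3(BJ)/def2-SVP//B3LYP-D3(BJ)/def2-SVP in the gas phase.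

What separates each barrier from the one at the level of the geometry? Taking the single points in the same order, going from B3LYP-D3(BJ)/def2-SVP to B3LYP-D3(BJ)/def2-TZVP//B3LYP-D3(BJ)/def2-SVP, in electronic energy in the gas phase, lowers the barrier, counted from the reactant at its lowest located minimum, by 2.9 kcal/mol. For the next one, going from B3LYP-D3(BJ)/def2-SVP to M06-2X/6-311+G(d,p)//B3LYP-D3(BJ)/def2-SVP, in electronic energy in the gas phase, raises the barrier, counted from the reactant at its lowest located minimum, by 4.6 kcal/mol. With the other basis set, going from B3LYP-D3(BJ)/def2-SVP to M06-2X/def2-TZVP//B3LYP-D3(BJ)/def2-SVP, in electronic energy in the gas phase, raises the barrier, counted from the reactant at its lowest located minimum, by 4.5 kcal/mol. Finally, going from B3LYP-D3(BJ)/def2-SVP to PBE0-D3(BJ)/def2-SVP//B3LYP-D3(BJ)/def2-SVP, in electronic energy in the gas phase, raises the barrier, counted from the reactant at its lowest located minimum, by 4.6 kcal/mol.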